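For the step `O(c1[c:4]c(Br)c(cc1OC)[C@H]1Oc2ccc(cc2[C@@H]1C)Br)C[CH:9]=[CH2:8]>>C1Oc2[c:4]([CH2:8][CH:9]1)c(c(cc2OC)[C@@H]1[C@@H](C)c2c(ccc(Br)c2)O1)Br`, how long is the forming bond at the transition state, and how large is the barrier?

C4 carries the radical on the arene ring, between the carbon bearing bromine and the carbon bearing the allyloxy oxygen. That oxygen links through a methylene group to C9, and C8 is the terminal methylene of the alkene. One bond forms, C8-C4, and C8-C9 becomes a single bond. In the product C9 carries the radical. What happens here is an attack of an aryl radical on an allyl group that makes a six-membered ring.

From the structures alone, the forecaster reasoned that an aryl radical would be highly reactive. It expected a strongly exothermic step with an early transition state and a long forming bond. Attack at an unsubstituted terminal carbon should be easy. The forecaster thought the short tether would add a cost, since the three-atom link should make the approach awkward. Freezing the rotations of the allyl chain should add some free energy on top. The forecaster judged that the ring constraint would tighten the transition state somewhat.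

The computed saddle point has C8-C4 measuring 2.34 Å at the transition state and a C8-C9 distance of 1.34 Å at the saddle. The forecast of 2.27 Å for C8-C4 came out 0.07 Å too short. For comparison, the alkene bond shows C8-C9 measuring 1.32 Å in the path's first minimum, and the new ring has a C8-C4 length of 1.51 Å at the product end of the path and a C8-C9 distance of 1.48 Å at the path's end.

Now the energies: barriers count from the minimum at the start of the path, as gas-phase free energy (low modes after Grimme, 298 K, 1 atm). Both geometries and energies stem from OrbMol v2, a neural network potential. The closure has a barrier of 6.0 kcal/mol. The blind forecast of 9.5 kcal/mol for the barrier lay 3.5 kcal/mol too high. The step comes with a -38.4 kcal/mol reaction energy, from the first minimum to the last. The path was followed from one starting conformer. The potential aims to copy ωB97M-V/def2-TZVPD.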